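Question: what does "the barrier" mean for the ring closure between `C=[N+]([O-])c1ccccc1` and `N#CC#CC#N`, and how does the quoted value depend on how it is counted?

Start with the drawn structures. In `c1ccc([N+:3](=[CH2:6])[O-:9])cc1` the nitrogen N3 carries a formal positive charge and a phenyl group, and it sits between the methylene carbon C6 and the negatively charged oxygen O9. In `N#C[C:8]#[C:2]C#N` the two triply bonded carbons C8 and C2 each carry one cyano group. The product `N#C[C:8]1=[C:2](C#N)[O:9][N:3](c2ccccc2)[CH2:6]1` needs two new bonds: C6-C8 forms and O9-C2 forms. The reacting atoms lie in a ring of five atoms at the transition state.

The forecaster reasoned that the two cyano groups pull electron density from the alkyne and lower its empty orbital. It reasoned that the filled orbital of the other partner, with its weight on C6 and O9, would then interact strongly at long distance. Bending the alkyne was expected to be cheap, and the phenyl group was expected to add only slightly to the climb. The forecaster concluded that the barrier should be low. For the reaction energy the forecaster argued that two new single bonds would replace two pi bonds, and that the loss of the triple bond should release much energy. It thought that the retained nitrogen-oxygen bond would offset part of this.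

Now the convention: the level is ωB97M-V/def2-TZVP//B3LYP-D3(BJ)/def2-SVP in the gas phase and the energies are given in electronic energy, unless something else is named; a barrier is counted from the separated molecules. On that footing the calculation gives a barrier in electronic energy above the separated molecules at ωB97M-V/def2-TZVP//B3LYP-D3(BJ)/def2-SVP in the gas phase that comes to 1.9 kcal/mol. As to the height of the climb, the blind forecast of 8.0 kcal/mol for the barrier in electronic energy above the separated molecules at ωB97M-V/def2-TZVP//B3LYP-D3(BJ)/def2-SVP in the gas phase lies 6.1 kcal/mol over the calculated value. The energy of the whole step is a reaction energy in electronic energy between the separate, relaxed molecules of the two sides at ωB97M-V/def2-TZVP//B3LYP-D3(BJ)/def2-SVP in the gas phase that comes to -55.7 kcal/mol. The blind forecast of -48.0 kcal/mol for the reaction energy in electronic energy between the separate, relaxed molecules of the two sides at ωB97M-V/def2-TZVP//B3LYP-D3(BJ)/def2-SVP in the gas phase lies 7.7 kcal/mol over the calculated value.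

Next, the kind of energy. With the vibrational ground state included, the same saddle point has a barrier in electronic energy with zero-point energy above the separated molecules at ωB97M-V/def2-TZVP//B3LYP-D3(BJ)/def2-SVP in the gas phase that comes to 2.9 kcal/mol. The thermal terms lead to a barrier in enthalpy above the separated molecules at ωB97M-V/def2-TZVP//B3LYP-D3(BJ)/def2-SVP in the gas phase that comes to 2.4 kcal/mol. The free energy of activation is the difference in free energy between the saddle point and its reference state, and it is the quantity that enters a rate expression. Here one finds a barrier in free energy (harmonic, 1 atm) above the separated molecules at ωB97M-V/def2-TZVP//B3LYP-D3(BJ)/def2-SVP in the gas phase that comes to 13.5 kcal/mol. Treating the soft vibrations differently yields a barrier in free energy (low modes after Grimme, 1 atm) above the separated molecules at ωB97M-V/def2-TZVP//B3LYP-D3(BJ)/def2-SVP in the gas phase that comes to 14.4 kcal/mol. With the other standard state, the value is a barrier in free energy (low modes after Grimme, 1 M) above the separated molecules at ωB97M-V/def2-TZVP//B3LYP-D3(BJ)/def2-SVP in the gas phase that comes to 12.5 kcal/mol.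

Then the level of theory: with the saddle point and the minima on both sides kept as optimised at B3LYP-D3(BJ)/def2-SVP, the barrier in electronic energy above the separated molecules in the gas phase comes to -1.5 kcal/mol at B3LYP-D3(BJ)/def2-SVP, -0.6 kcal/mol at PBE0-D3(BJ)/def2-TZVP, 3.0 kcal/mol at ωB97X-D/6-311+G(d,p), 4.0 kcal/mol at ωB97X-D/def2-TZVP and 1.9 kcal/mol at ωB97M-V/def2-TZVP. Against the geometry's own level, in electronic energy in the gas phase, the change from B3LYP-D3(BJ)/def2-SVP to ωB97X-D/def2-TZVP//B3LYP-D3(BJ)/def2-SVP raises the barrier, counted from the separated molecules, by 5.5 kcal/mol.

Finally the medium. For the polar solvent, going from the gas phase to the SMD (solvation model based on density) continuum model of acetonitrile at B3LYP-D3(BJ)/def2-SVP, in electronic energy, lowers the barrier, counted from the separated molecules, by 1.3 kcal/mol. For the other solvent, going from the gas phase to the SMD (solvation model based on density) continuum model of toluene at B3LYP-D3(BJ)/def2-SVP, in electronic energy, moves the barrier, counted from the separated molecules, by 0.1 kcal/mol, which counts as about the same.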